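Let us put the step on the board with its labels, so that we can all read it from the same atoms: `Fc1c(F)c(F)c([C:7]#[N+:6][S-:5])c(F)c1F.FC(F)(F)[C:1]#[CH:2]>>Fc1c(F)c(F)c(-[c:7]2[n:6][s:5][cH:2][c:1]2C(F)(F)F)c(F)c1F`. The forecaster thought of the left-hand molecule as a soft, high-lying dipole with its frontier orbital concentrated on sulfur. The step drawn here, read from left to right, is a 1,3-dipolar cycloaddition of a nitrile sulfide to an alkyne. On the board, partner A is `Fc1c(F)c(F)c([C:7]#[N+:6][S-:5])c(F)c1F`, which bears S5, N6 and C7, and partner B is `[CH:2]#[C:1]C(F)(F)F`, which bears C1 and C2.

We read the drawing atom by atom. C7 carries the pentafluorophenyl ring and is triple-bonded to N6, which bears the positive charge, and S5 at the end of the chain bears the negative one. C1 and C2 share the triple bond of the other molecule, where C1 carries the trifluoromethyl group and C2 carries the hydrogen. Two bonds form, C7-C1 and S5-C2. The product carries a five-membered ring that holds sulfur and nitrogen side by side.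

Now we follow the forecaster's line from these structures alone. It expected such a dipole to be very reactive. It reasoned that the pentafluorophenyl group would draw electron density from the dipole and temper this somewhat. It thought that the trifluoromethyl group would pull down the empty orbital of the alkyne, and that the filled orbital of the dipole would pair well with it. The forecaster judged the height of the barrier from these opposing effects. It reasoned that a forming sulfur-carbon bond would be long and soft, and that S5-C2 should stand longer than C7-C1 at the saddle point. The forecaster concluded that a low barrier and a strongly exothermic ring formation should place the transition state early.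

We turn to the calculation and fix our convention: energies are given in electronic energy at PBE0-D3(BJ)/def2-TZVP//B3LYP-D3(BJ)/def2-SVP in the gas phase, unless something else is named, and a barrier is counted from the separated molecules. How high is the climb? Keeping the structures of the saddle point and of the minima on both sides as B3LYP-D3(BJ)/def2-SVP gave them, the barrier in electronic energy above the separated molecules in the gas phase is 5.4 kcal/mol at B3LYP-D3(BJ)/def2-TZVP, 5.0 kcal/mol at ωB97M-V/def2-TZVP, 8.4 kcal/mol at ωB97X-D/def2-TZVP and 4.7 kcal/mol at PBE0-D3(BJ)/def2-TZVP. The blind forecast of 9.0 kcal/mol for the barrier in electronic energy above the separated molecules at PBE0-D3(BJ)/def2-TZVP//B3LYP-D3(BJ)/def2-SVP in the gas phase lies 4.3 kcal/mol over the calculated value. Between the two ends of the step lies a reaction energy of -95.2 kcal/mol in electronic energy between the separate, relaxed molecules of the two sides at PBE0-D3(BJ)/def2-TZVP//B3LYP-D3(BJ)/def2-SVP in the gas phase. Along the path the bonds change in one stage.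

What does the saddle point look like on the board? Take the carbon-carbon contact, where the optimised structure has C7-C1 measuring 2.40 Å at the transition state. The forecast of 2.30 Å for C7-C1 is 0.10 Å shorter than the calculated value and counts as a hit. On the sulfur side the structure has S5-C2 measuring 2.64 Å. The forecast of 2.45 Å for S5-C2 is 0.19 Å shorter than the calculated value. For scale, we write beside these C7-C1 measuring 1.44 Å at the product end of the path and S5-C2 measuring 1.72 Å.

Next we look at the electrons, and for these the charges are IAO charges and the bond orders are of Wiberg's kind, in the IAO basis, at B3LYP-D3(BJ)/def2-SVP. Where does the charge go? Partner A has given up 0.12 e of charge at the transition state, and partner B has taken up 0.12 e of charge at the transition state. At the sulfur terminus we compare -0.06 e on S5 at the reactant end of the path with 0.09 e on S5 at the transition state.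

How far have the bonds come? The two new contacts show a C7-C1 bond order of 0.19 and an S5-C2 bond order of 0.26. Within the two partners we find a C7-N6 bond order of 2.19 and a C1-C2 bond order of 2.60. C7-C1 has covered 16% of the way to its product bond order, and S5-C2 has covered 21% of the way to its product bond order. On average the two forming bonds stand at 18% of their change in bond order, and the structure has a synchronicity of 0.86 at the transition state. The blind forecast that the transition state would be early holds: the saddle point is early.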